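`C[CH:8]=[C:5]=O.FC(F)[CH:3]=[O:4]>>C[C@@H:8]1[C:5](=O)[O:4][C@@H:3]1C(F)F`

`C[CH:8]=[C:5]=O.Fc1cc(F)cc([CH:3]=[O:4])c1>>C[C@H:8]1[C:5](=O)[O:4][C@H:3]1c1cc(F)cc(F)c1`

Taken from left to right as drawn, the one reaction is a [2+2] cycloaddition of a ketene with a carbonyl compound to a beta-lactone and so is the other.

A single group changes between the two drawings: the difluoromethyl member has a difluoromethyl group on C3, and the 3,5-difluorophenyl member has a 3,5-difluorophenyl ring there. On the left-hand side of each reaction stand two molecules. One is the ketene, the same in both members, with C8 double-bonded to C5. The other is an aldehyde, with C3 double-bonded to O4. On the right-hand side stands one molecule, a beta-lactone, whose four-membered ring runs C3, O4, C5, C8 and back to C3. In both members two bonds form, C8-C3 and C5-O4, and these close the ring. No pair of atoms comes apart: C8-C5 drops to a single bond and C3-O4 drops to a single bond. The changed group is attached directly to C3, one of the atoms whose bonds change, on both sides of the arrow. In the difluoromethyl member both fluorines sit on the carbon attached to C3, next to that atom. In the 3,5-difluorophenyl member the fluorines sit further off, on ring carbons two bonds from the ring carbon attached to C3.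

Lower means more negative or less positive, and a lower member is named only where the two differ by more than 1.0 kcal/mol; for both members the reaction energy is taken between the separate, relaxed molecules of the two sides, right-hand side less left-hand side; the four reaction energies are electronic energies, computed for the gas phase; the structures of reactants and products were optimised once, at B3LYP-D3(BJ)/def2-SVP, and both levels use them.

The reaction energies at M06-2X/def2-TZVP are -37.1 kcal/mol (the difluoromethyl member) and -30.6 kcal/mol (the 3,5-difluorophenyl member), so that the difluoromethyl member lies 6.5 kcal/mol lower.

At ωB97M-V/def2-TZVP the difluoromethyl member shows a reaction energy of -38.1 kcal/mol, the 3,5-difluorophenyl member one of -32.5 kcal/mol; the two differ by 5.6 kcal/mol, with the difluoromethyl member the lower.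

The difference, the 3,5-difluorophenyl member's reaction energy less the difluoromethyl member's, is itself a reaction energy: that of a formal exchange, the 3,5-difluorophenyl member's reaction run forwards and the difluoromethyl member's run backwards.

As the level changes, the difluoromethyl member's reaction energy shifts by -1.0 kcal/mol, the 3,5-difluorophenyl member's by -1.9 kcal/mol: the difference goes from +6.5 kcal/mol to +5.6 kcal/mol, a change of 0.9 kcal/mol.

Within the class (461 counted pairs from 357 reactions), the median shift of a reaction energy is 1.6 kcal/mol in size, the median change of a difference 0.3 kcal/mol; eight in ten differences change by 0.5 kcal/mol or less; a lower member is named at M06-2X/def2-TZVP in 388 pairs; at ωB97M-V/def2-TZVP that member stays lower in 384, gives way in none, and the call is too close in 4; this pair was itself counted.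

If the pair is a new one of this class, the difference at ωB97M-V/def2-TZVP can be put equal to the one at M06-2X/def2-TZVP, a rule that is off by 0.5 kcal/mol or less eight times out of ten; in 384 of the 388 ranked pairs the lower member stays the same; single reaction energies are shifted at least twice as much, 1.6 kcal/mol against 0.3 kcal/mol in the median; whether either level is right in itself, these counts do not say.

For this pair the rule is off by 0.9 kcal/mol, a miss outside the 0.5 kcal/mol that covers eight pairs in ten; the difluoromethyl member stays the lower member, at M06-2X/def2-TZVP and at ωB97M-V/def2-TZVP.

How often such an estimate holds was counted on some computed cases of the class; for further cases it may hold less often.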